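The step as drawn: `c1ccc([C@@H:5]2[CH2:4][c:6]3cccc[c:3]32)cc1>>c1ccc(/[CH:5]=[c:3]2\cccc[c:6]2=[CH2:4])cc1`. As drawn, from left to right, this step is an electrocyclic ring opening of a cyclobutene.

One bond has to be broken, C5-C4, and no new bond has to be made between atoms that are not already joined. C5-C3 rises to a double bond, C6-C4 rises to a double bond, and C6-C3 drops to a single bond. These four bonds are the four sides of the small ring in the starting material.

That starting material is a benzocyclobutene with a phenyl group on its four-membered ring. The ring is built from C3, C6, C4 and C5, and it shares the edge C6-C3 with a benzene ring. C5 is the substituted corner: it carries one hydrogen and the phenyl group, and it is a stereocentre, drawn as one enantiomer. C4 is a plain methylene, with two hydrogens and no substituent. C3 and C6 are the ring-fusion carbons and carry no hydrogen; C3 is joined to C5, and C6 is joined to C4. The other four carbons of the six-membered ring each carry one hydrogen and nothing else, so the phenyl group on C5 is the one substituent on the bicyclic core.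

The product, an ortho-quinodimethane, has no four-membered ring. Its six-membered ring now carries two exocyclic double bonds on neighbouring carbons: C3 bears C5, which has kept its hydrogen and phenyl group and is no longer a stereocentre, and C6 bears C4 as a terminal methylene.

Barriers from the reactant at its lowest located minimum, in electronic energy, in the gas phase, on geometries optimised at B3LYP-D3(BJ)/def2-SVP. This step's barrier is 32.3 kcal/mol at B3LYP-D3(BJ)/def2-SVP and 29.9 kcal/mol at B3LYP-D3(BJ)/def2-TZVP: it moves by -2.4 kcal/mol. Over 208 steps of the class, computed alike, that change has a median of -2.1 kcal/mol; its middle eight tenths run from -2.4 kcal/mol to -1.6 kcal/mol: this step lies at the lower edge of that span. The barrier at B3LYP-D3(BJ)/def2-SVP with the class's median added came within 0.5 kcal/mol of the barrier at B3LYP-D3(BJ)/def2-TZVP in eight of ten or more of these steps: allow for as much on a next step of the class. For this step the sum is 30.2 kcal/mol and the barrier at B3LYP-D3(BJ)/def2-TZVP 29.9 kcal/mol: 0.3 kcal/mol apart, within the allowance.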